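Bonds first. In `C[C:4](=[CH2:7])/[CH:1]=[CH:6]\[CH:10]=[CH:8]/[C:5](c1ccccn1)=[CH2:3]>>C/[C:4]1=[CH:1]/[CH:6]=[CH:10]\[CH:8]=[C:5](\c2ccccn2)[CH2:3][CH2:7]1`, the one new bond is C7-C3, joining the two methylene ends of the chain. No bond is marked to break outright. Going by the drawing, C7-C4, C1-C6, C10-C8 and C5-C3 each drop to a single bond, while C4-C1, C6-C10 and C8-C5 each rise to a double bond. The product, `C/C1=C/C=C\C=C(\c2ccccn2)CC1`, carries a ring of eight carbons.

Now the groups. A methyl group sits on C4, right next to the methylene end C7. A pyridine ring sits on C5, right next to the other methylene end, C3. As a synthetic chemist I want a few things answered before I trust this step. How close do C7 and C3 have to come at the top of the path? Does the new bond run ahead of the shifting double bonds, or do they move with it? Does the pyridine ring leave C3 with a different charge from C7, and does either end give up electrons as the two meet? How high is the climb, and where does the step end?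

Start with the distance. The optimised structure has C7-C3 at 2.39 Å at the transition state, against C7-C3 at 1.53 Å at the product end of the path. For the rest of this walk-through, by bond order is meant the Wiberg bond order in the IAO basis, by charge the IAO charge, at B3LYP-D3(BJ)/def2-SVP. That contact carries a bond order of 0.26 for C7-C3 at the transition state. C7-C3 stands at 21% of its change in bond order.

What about the double bonds at the two ends of the chain? The calculation assigns a bond order of 1.57 for C7-C4 and a bond order of 1.54 for C5-C3. Further in, the chain shows a bond order of 1.56 for C1-C6 and a bond order of 1.57 for C10-C8. The links in between stand at a bond order of 1.26 for C4-C1, a bond order of 1.29 for C6-C10 and a bond order of 1.24 for C8-C5. The transition state is early.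

Next, the charges on the two ends. The calculation places -0.28 e on C7 at the reactant end of the path, and then -0.26 e on C7 at the transition state. The other end has -0.26 e on C3 at the reactant end of the path, and then -0.24 e on C3 at the transition state.

Before any energy, the step needs its name and one caution. As drawn, from left to right, this step is an 8 pi electrocyclic ring closure of an octatetraene. The overall barrier would be counted from the lowest conformer of the tetraene; the reactant end of the computed path is a coiled form of the chain that lies above that conformer, so a height counted from that end is smaller and is not the overall barrier of the reaction.

On to the height of the climb. The level is ωB97M-V/def2-TZVP//B3LYP-D3(BJ)/def2-SVP in the gas phase, the energies are given in electronic energy and a barrier is counted from the minimum at the reactant end of the path, unless something else is named. On the geometries optimised at B3LYP-D3(BJ)/def2-SVP, the saddle point's and those of the minima on both sides, the barrier in electronic energy above the minimum at the reactant end of the path in the gas phase comes to 1.0 kcal/mol at B3LYP-D3(BJ)/def2-SVP, 3.9 kcal/mol at M06-2X/def2-TZVP, 4.3 kcal/mol at ωB97X-D/6-311+G(d,p), 3.7 kcal/mol at ωB97X-D/def2-SVP and 4.8 kcal/mol at ωB97M-V/def2-TZVP.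

Does a surrounding medium move that height? The barrier, counted from the reactant at its lowest located minimum, moves by 0.4 kcal/mol on the way from the gas phase into the SMD (solvation model based on density) continuum model of acetonitrile, at B3LYP-D3(BJ)/def2-SVP, in electronic energy: the two values count as about the same.

Where does the step end? The ring closes with a reaction energy that comes to -26.6 kcal/mol in electronic energy between the minima at the two ends of the path at ωB97M-V/def2-TZVP//B3LYP-D3(BJ)/def2-SVP in the gas phase.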